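Notes to self on this one. Start at the reactant end of the path, before any bond has started to change, with the reaction as drawn: `CC[CH:7]=[N+:2]=[N-:9].C[C:4]1=[C:5](C)C(=O)OC1=O>>CC[C@H:7]1[N:2]=[N:9][C@@:5]2(C)C(=O)OC(=O)[C@@:4]12C`. The step drawn here, read from left to right, is a 1,3-dipolar cycloaddition of a diazo compound to an alkene.

The left partner, `CC[CH:7]=[N+:2]=[N-:9]`, is diazopropane. Its carbon end is C7, which carries an ethyl group and one hydrogen and is double-bonded to N2. N2 holds the formal plus charge, and the terminal nitrogen N9, double-bonded to N2, holds the formal minus charge. The other partner, `C[C:4]1=[C:5](C)C(=O)OC1=O`, is a cyclic anhydride. Its alkene carbons are C4 and C5, joined by a double bond inside the ring. Each of them carries a methyl group and is bonded to a ring carbonyl carbon, and the two carbonyl carbons are linked through the ring oxygen. Neither alkene carbon carries a hydrogen.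

Now the right-hand side, `CC[C@H:7]1[N:2]=[N:9][C@@:5]2(C)C(=O)OC(=O)[C@@:4]12C`. Read the pairing off the labels: the carbon end of the diazo unit, C7, goes to C4, and the nitrogen end, N9, goes to C5. C7-C4 is a new bond and N9-C5 is a new bond, so two bonds form and none breaks. C7-N2 drops to a single bond. C4-C5 drops to a single bond. N2-N9 is drawn as a double bond on both sides of the arrow. Both formal charges are gone in the drawn product.

A new ring closes through C7, N2, N9, C5 and C4, and it shares C4-C5 with the anhydride ring, which stays intact. C4 and C5 now each have four carbon or nitrogen neighbours and no hydrogen: C4 has its methyl group, a carbonyl carbon, C5 and C7, and C5 has its methyl group, a carbonyl carbon, C4 and N9. C7 keeps its ethyl group and its hydrogen. The product is drawn with three stereocentres, at C7, C4 and C5.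

So the groups on the reacting atoms are one ethyl group on C7 and a methyl group on each of C4 and C5, with a carbonyl carbon next to each alkene carbon. At the saddle point the reacting atoms form a ring of five atoms. The question for these notes: how far have C7-C4 and N9-C5 come at that point, and where does this step stand among its class?

Energies are electronic, at B3LYP-D3(BJ)/def2-SVP in the gas phase, counted from the complex of the two partners; how far a bond has come means the share made of its change in Wiberg bond order between the path's two ends. The step has a barrier of 13.9 kcal/mol and a reaction energy of -17.2 kcal/mol. At the saddle point C7-C4 measures 2.19 Å (bond order 0.38) and N9-C5 measures 2.26 Å (bond order 0.29). The 657 steps of its class, computed alike, have a median of 34% for how far the two forming bonds have come at the saddle point, and eight of ten lie between 27% and 39%; here it is 35% on the mean: this step lies inside that span. Cut in two at their median reaction energy, -23.3 kcal/mol, these steps part so: the more downhill half has its saddle points at a median of 32%, the other half at 37%: in this class the bonds have come less far at the saddle points of the more downhill steps; this step is of the less downhill half. Taken class by class, 87 classes computed alike: the classes' saddle points lie at a median of 27% in the third with the most downhill median reaction energies (-107.9 kcal/mol to -31.5 kcal/mol), 39% in the middle third, 51% in the third at the uphill end (-9.5 kcal/mol to +39.7 kcal/mol); this step's class, at -23.3 kcal/mol, belongs to the middle third; for related steps textbooks know this direction, the more downhill the earlier the saddle point, as the Hammond postulate. A next step of this step's class has 7 points to allow for around the class's median: eight of ten or more of its steps keep within that; less far the more downhill that next step is. For steps of this kind the more reliable ωB97M-V/def2-TZVP puts the reaction energy about 8 kcal/mol lower than B3LYP-D3(BJ)/def2-SVP does, which would make it about -25 kcal/mol for this step. At ωB97M-V/def2-TZVP the median reaction energy for this step's class would be about -31 kcal/mol in place of -23.3 kcal/mol.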